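Both reactants, `O=[C:4]1[CH2:1][C@@:6](c2ccccc2)(c2ccc(Br)cc2)[O:7]1` and `O=[C:4]1[CH2:1][C@:6](c2ccccc2)(c2ccncc2)[O:7]1`, contain a four-membered ring. In that ring C4 is the carbonyl carbon, C1 is a methylene, and O7 joins C4 to C6. C6 carries a phenyl group and a second aryl group: a 4-bromophenyl group in one member, a 4-pyridyl group in the other. The one change sits directly on C6, an atom that loses its bond to O7. C1-C4 and C6-O7 break; C1-C6 rises to a double bond, and O7-C4 rises to a double bond in carbon dioxide.

The forecaster pictured positive charge building on C6 while the carbon-oxygen bond lengthened. The forecaster reasoned that the ring nitrogen of the 4-pyridyl group would withdraw strongly from that charge. The bromine was thought to have only a mild net effect on it. The forecaster concluded that the 4-bromophenyl member should have the lower barrier, since that member would support the charge on C6 better. The forecaster assumed that the charge separation would be partial, and it reasoned that this would set the size of the gap between the two barriers.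

Barriers are counted from the reactant at its lowest located minimum; unless something else is named they are given in electronic energy, in the gas phase, at ωB97M-V/def2-TZVP//B3LYP-D3(BJ)/def2-SVP. The blind forecast that the 4-bromophenyl member would have the lower barrier holds: the barrier in electronic energy above the reactant at its lowest located minimum at ωB97M-V/def2-TZVP//B3LYP-D3(BJ)/def2-SVP in the gas phase for the 4-bromophenyl member, 34.8 kcal/mol, is lower than that for the 4-pyridyl member, 36.8 kcal/mol. On the size of the gap, the blind forecast of 2.0 kcal/mol for the gap by which the 4-bromophenyl member would lie below the other, both barriers taken in electronic energy above the reactant at its lowest located minimum at ωB97M-V/def2-TZVP//B3LYP-D3(BJ)/def2-SVP in the gas phase, came out exactly right, which counts as a hit. On exchange of the 4-bromophenyl group on C6 for the 4-pyridyl group, the barrier in electronic energy above the reactant at its lowest located minimum at ωB97M-V/def2-TZVP//B3LYP-D3(BJ)/def2-SVP in the gas phase of the 4-pyridyl member lies 2.0 kcal/mol above that of the 4-bromophenyl member.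

The transition states come next, and the charges are IAO charges and the bond orders are of Wiberg's kind, in the IAO basis, at B3LYP-D3(BJ)/def2-SVP. The bonds to look at are C6-O7, on the atom that carries the changed group, and then C1-C4. For these two distances and for the charges on the four ring atoms, the two members are about the same in the C1-C4 distance, the C6-O7 distance, the charge on C1, the charge on C6, the charge on O7 and the charge on C4, all at the transition state. Each member also has its own balance between the two breaking bonds: at the transition state of the 4-bromophenyl member, C1-C4 is less advanced than C6-O7, and C6-O7 is further along than C1-C4 at the transition state of the 4-pyridyl member. As for the position along the path, the transition state is central in both members. The step ends in carbon dioxide and the alkene, and the reaction energy in electronic energy between the separate, relaxed molecules of the two sides at ωB97M-V/def2-TZVP//B3LYP-D3(BJ)/def2-SVP in the gas phase for the 4-bromophenyl member, -10.7 kcal/mol, and that for the 4-pyridyl member, -10.7 kcal/mol, are about the same. For the energies taken directly on the optimised geometries, the barrier in electronic energy above the reactant at its lowest located minimum at B3LYP-D3(BJ)/def2-SVP in the gas phase for the 4-bromophenyl member, 27.2 kcal/mol, is lower than that for the 4-pyridyl member, 29.2 kcal/mol.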